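The bonds to be made and broken are read off the labelled atoms of the reaction as drawn: `C[C:1](C)=[S+:5][O-:4].COC(=O)[C:9](OC(C)=O)=[CH2:2]>>COC(=O)[C@:9]1(OC(C)=O)[O:4][S:5][C:1](C)(C)[CH2:2]1`. The step drawn here, read from left to right, is a 1,3-dipolar cycloaddition of a sulfine (a thiocarbonyl oxide) to an alkene. Two bonds have to be made, C1-C2 and O4-C9, and the drawing shows no bond broken outright. In the sulfine, C1 carries two methyl groups and is double-bonded to S5. S5 bears the formal positive charge and is singly bonded to O4, which bears the formal negative charge. The alkene has two carbons: C2 is a methylene end, and C9 carries a methyl ester group and an acetoxy group, the latter attached through its oxygen. The new bonds pair the atoms of the two molecules in one way: C1 of the sulfine with the methylene end C2, and O4 with the doubly substituted C9. In the same step, C1-S5 drops to a single bond, and C2-C9 drops to a single bond. At the saddle point the reacting atoms form a ring of five atoms, in an endo arrangement, with the carbonyl group of the methyl ester s-cis to the reacting C2-C9 double bond. The product is a neutral five-membered ring running O4, S5, C1, C2, C9 and back to O4, with no formal charge left on S5 or O4. In it C1 bears its two methyl groups between S5 and C2, and C9, now a stereocentre, bears O4 beside its two substituents. The two barriers are taken from the separated molecules; one level serves throughout, B3LYP-D3(BJ)/def2-SVP in the gas phase, for geometries and harmonic frequencies too; in this class two molecules meet at the saddle point. The energy that vibrations keep at absolute zero, the zero-point energy, differs between starting point and saddle point: that difference is added to the electronic barrier. In electronic energy the barrier is 5.9 kcal/mol, with zero-point energy 7.3 kcal/mol: this step's correction comes to +1.4 kcal/mol. Among 491 steps of this class the correction runs from +1.3 kcal/mol to +1.8 kcal/mol in four cases of five, with +1.5 kcal/mol as its median; the step told here lies inside that range. To estimate a further step of this class, add 1.5 kcal/mol to its electronic barrier and expect to be within 0.3 kcal/mol, as for at least four in five counted steps. Applied here the rule yields 7.4 kcal/mol, the calculation 7.3 kcal/mol; that leaves 0.1 kcal/mol, which is inside the margin. A basis as small as def2-SVP describes oxidised sulfur poorly. On the same geometries the more reliable ωB97M-V/def2-TZVP gives this step an electronic barrier of 18.7 kcal/mol.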